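Start with what sits on the reacting atoms. The aldehyde `C[CH:6]=[O:2]` has a methyl group and a hydrogen on its carbonyl carbon C6, and O2 is the carbonyl oxygen. The alkene `N/[CH:7]=[CH:8]/O` carries an amino group on C7 and a hydroxyl group on C8. The product `C[C@H:6]1[O:2][C@@H:8](O)[C@@H:7]1N` is a four-membered ring with one oxygen in it. The methyl group stays on C6, the amino group on C7 and the hydroxyl group on C8. To get there, C6-C7 forms and O2-C8 forms. C6-O2 drops to a single bond, and C8-C7 drops to a single bond. The reacting atoms make a ring of four atoms at the transition state.

What would one expect from the drawings alone? The forecaster reasoned that closing so small a ring from two double bonds evenly would be unfavourable. It reasoned that the alkene would attack the carbonyl carbon as the opening event. Positive charge should then build at C8 next to the hydroxyl oxygen, and negative charge should collect on O2. The forecaster pictured the carbon-carbon bond changing before the oxygen-carbon bond. The forecaster expected O2 to swing onto C8 afterwards with no second barrier, so the path would run in two stages through a single saddle point. The forecaster thought that separating charge with no medium around would cost energy, and it reasoned that the two groups on the alkene would keep the price from being extreme. The forecaster judged that the transition state would be central, since the carbon-carbon bond should stand partway there and the other should still wait.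

Now to the computed path, walked from the reactant end. Two conventions come in here: unless something else is named, an energy here is an electronic energy at B3LYP-D3(BJ)/def2-SVP in the gas phase, and a barrier is counted from the complex of the two partners, and the charges are IAO charges and the bond orders are of Wiberg's kind, in the IAO basis.

Look at the two gaps that have to close, at the reactant end of the stretch. 3% into the stretch of the path in which the bonds change, the electronic energy at B3LYP-D3(BJ)/def2-SVP in the gas phase stands at 26.1 kcal/mol above the complex of the two partners; C6-C7 is 2.29 Å long (bond order 0.11), O2-C8 is 2.46 Å long (0.03).

Next comes the top of the hill. The path passes over a barrier of 53.9 kcal/mol in electronic energy above the complex of the two partners at B3LYP-D3(BJ)/def2-SVP in the gas phase. With the same geometries the calculation gives a barrier of 50.3 kcal/mol in electronic energy above the complex of the two partners at ωB97M-V/def2-TZVP//B3LYP-D3(BJ)/def2-SVP in the gas phase. On the height, the blind forecast of 27.0 kcal/mol for the barrier in electronic energy above the complex of the two partners at B3LYP-D3(BJ)/def2-SVP in the gas phase came out 26.9 kcal/mol too low.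

Where on the path does that top lie? The transition state lies at 46% of the stretch of the path in which the bonds change. The blind forecast that the transition state would be central holds: judged by how far the bond changes have come, the transition state is central.

How do the two new bonds stand relative to each other? At the transition state, C6-C7 is further along than O2-C8. Along the path, C6-C7 reaches half of its change at 43% of the stretch of the path in which the bonds change, and O2-C8 reaches half of its change at 58% of that stretch. As for the sequence, the blind forecast that C6-C7 would change before O2-C8 along the path has the numbers leaning in its favour: they put C6-C7 ahead, though not by enough on every measure for a firm call.

Then the shape of the path. The forecast that the path would run in two stages does not hold: the path runs in one stage.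

What remains is the product end, where the same two distances are worth a look again. 96% into the stretch of the path in which the bonds change, the electronic energy at B3LYP-D3(BJ)/def2-SVP in the gas phase stands at 8.8 kcal/mol above the complex of the two partners; C6-C7 is 1.55 Å long (bond order 0.95), O2-C8 is 1.64 Å long (0.81).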